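`O=[S:9]1(=O)[CH2:6][C:1](F)=[CH:5][C@@H:2]1c1ccccc1`

Start with what hangs on the reacting atoms. The ring as drawn has five atoms. S9 carries two oxygens and is bonded to C6 and C2. C2 bears the phenyl group and one hydrogen. C6 is a methylene. C1 bears the fluorine, and C5 bears a single hydrogen and links C1 to C2. C1-C5 is the drawn double bond of the ring.

The step as drawn: `O=[S:9]1(=O)[CH2:6][C:1](F)=[CH:5][C@@H:2]1c1ccccc1>>O=[S:9]=O.F[C:1](=[CH2:6])/[CH:5]=[CH:2]/c1ccccc1`.

As drawn, from left to right, this step is a cheletropic loss of sulfur dioxide from a 3-sulfolene to a diene.

Reading across the arrow, C6-S9 and C2-S9 break, C1-C5 drops to a single bond, and C6-C1 and C5-C2 each rise to a double bond. S9 leaves with both oxygens. The phenyl group stays on C2, the fluorine stays on C1, and C6 ends as the methylene end of the diene.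

What would one expect before seeing any number? The reverse addition of sulfur dioxide to the diene should release energy, so the forward loss should be uphill in electronic energy. The forecaster reasoned that the phenyl group would spread out the radical-like character at C2 as C2-S9 stretched. That should trim the barrier. To the forecaster, the fluorine on C1 had a small effect on the transition state. The phenyl group would also end up conjugated with the new diene, and that conjugation should moderate the uphill reaction energy.

Now the barrier, and first what gets counted. Unless something else is named, an energy here is an electronic energy at ωB97M-V/def2-TZVP on geometries from B3LYP-D3(BJ)/def2-SVP in the gas phase, and a barrier is counted from the reactant at its lowest located minimum.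

The calculation gives a 28.0 kcal/mol barrier in electronic energy above the reactant at its lowest located minimum at ωB97M-V/def2-TZVP//B3LYP-D3(BJ)/def2-SVP in the gas phase.

The blind forecast of 30.0 kcal/mol for the barrier in electronic energy above the reactant at its lowest located minimum at ωB97M-V/def2-TZVP//B3LYP-D3(BJ)/def2-SVP in the gas phase came out 2.0 kcal/mol too high, which counts as a hit.

Next comes the level of theory: same structures, other electronic methods.

The barrier in electronic energy above the reactant at its lowest located minimum in the gas phase, always with the saddle point and the minima on both sides as optimised at B3LYP-D3(BJ)/def2-SVP, comes to 14.6 kcal/mol at B3LYP-D3(BJ)/def2-SVP, 22.7 kcal/mol at M06-2X/6-311+G(d,p), 25.6 kcal/mol at M06-2X/def2-TZVP, 23.1 kcal/mol at ωB97X-D/def2-SVP and 28.0 kcal/mol at ωB97M-V/def2-TZVP.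

Each of these can be set against the level that built the geometries, so I go through them one at a time. Set against B3LYP-D3(BJ)/def2-SVP, M06-2X/6-311+G(d,p)//B3LYP-D3(BJ)/def2-SVP raises the barrier, counted from the reactant at its lowest located minimum, by 8.1 kcal/mol, both in electronic energy in the gas phase. Next in my notes, set against B3LYP-D3(BJ)/def2-SVP, M06-2X/def2-TZVP//B3LYP-D3(BJ)/def2-SVP raises the barrier, counted from the reactant at its lowest located minimum, by 11.1 kcal/mol, both in electronic energy in the gas phase. The third entry is the range-separated one: set against B3LYP-D3(BJ)/def2-SVP, ωB97X-D/def2-SVP//B3LYP-D3(BJ)/def2-SVP raises the barrier, counted from the reactant at its lowest located minimum, by 8.6 kcal/mol, both in electronic energy in the gas phase.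

Solvent models come last, two for each of two solvents. Going from the gas phase to a conductor-like polarizable continuum model of acetonitrile at B3LYP-D3(BJ)/def2-SVP, in electronic energy, moves the barrier, counted from the reactant at its lowest located minimum, by 0.1 kcal/mol, which counts as about the same. Staying with that solvent, going from the gas phase to the SMD (solvation model based on density) continuum model of acetonitrile at B3LYP-D3(BJ)/def2-SVP, in electronic energy, moves the barrier, counted from the reactant at its lowest located minimum, by 0.0 kcal/mol, which counts as about the same. On to the second solvent: going from the gas phase to a conductor-like polarizable continuum model of toluene at B3LYP-D3(BJ)/def2-SVP, in electronic energy, moves the barrier, counted from the reactant at its lowest located minimum, by 0.1 kcal/mol, which counts as about the same. Its other model completes the set: going from the gas phase to the SMD (solvation model based on density) continuum model of toluene at B3LYP-D3(BJ)/def2-SVP, in electronic energy, moves the barrier, counted from the reactant at its lowest located minimum, by 0.2 kcal/mol, which counts as about the same.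

That leaves where the step leads.

The step has a reaction energy in electronic energy between the minima at the two ends of the path at ωB97M-V/def2-TZVP//B3LYP-D3(BJ)/def2-SVP in the gas phase that comes to 9.5 kcal/mol.

The same minima have a reaction energy in electronic energy between the minima at the two ends of the path at B3LYP-D3(BJ)/def2-SVP in the gas phase that comes to -2.9 kcal/mol.

The step also has a reaction energy in electronic energy between the separate, relaxed molecules of the two sides at ωB97M-V/def2-TZVP//B3LYP-D3(BJ)/def2-SVP in the gas phase that comes to 10.6 kcal/mol.

The blind forecast of 12.0 kcal/mol for the reaction energy in electronic energy between the separate, relaxed molecules of the two sides at ωB97M-V/def2-TZVP//B3LYP-D3(BJ)/def2-SVP in the gas phase came out 1.4 kcal/mol too high, which counts as a hit.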